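The step to read is `C[CH:5]([CH:6]=O)[C:3](N)=[O:2]>>C/[CH:5]=[C:3](\N)[O:2][CH:6]=O`. C6-O2 forms. C5-C6 breaks. What is called its class here: steps of two public data sets, computed anew, whose bonds form, break and change in order between the same elements and in the same pattern as this one's.

The reactant `C[CH:5]([CH:6]=O)[C:3](N)=[O:2]` is a neutral primary amide with a formyl group on the carbon next to the amide carbon. That carbon is C5: it bears one hydrogen, a methyl group, the formyl carbon C6 and the amide carbon C3. C6 carries one hydrogen and a doubly bonded oxygen that has no label. C3 carries the carbonyl oxygen O2 and an amino group. Reading along the chain, O2 is joined to C3, C3 to C5 and C5 to C6, so the bond that forms links the two ends of this chain of four atoms. The formyl carbon leaves C5 and ends on O2, and reactant and product are isomers. Two further bonds change as drawn. C5-C3 rises to a double bond. C3-O2 drops to a single bond. At the saddle point the reacting atoms C5, C3, O2 and C6 form a ring of four atoms.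

The product `C/[CH:5]=[C:3](\N)[O:2][CH:6]=O` is a formate ester of an enol form: new in it are the carbon-carbon double bond and the link from O2 to the formyl carbon. C5 now bears the methyl group and its hydrogen, C3 the amino group and O2, with methyl and amino drawn on the same side of the double bond, and C6 bears O2, its hydrogen and its doubly bonded oxygen.

Geometries from B3LYP-D3(BJ)/def2-SVP; on them electronic energies in the gas phase, barriers from the minimum at the reactant end of the path. -0.2 kcal/mol: by so much this step's barrier moves from M06-2X/def2-TZVP, 53.5 kcal/mol, to ωB97M-V/def2-TZVP, 53.3 kcal/mol. Its class, 241 steps computed alike, has a median of -0.4 kcal/mol for that change, with eight of ten from -1.3 kcal/mol to +0.7 kcal/mol: this step lies inside that span. A small median move, -0.4 kcal/mol: what counts on a next step of this class computed alike is the allowance, 1.1 kcal/mol around the barrier at M06-2X/def2-TZVP with the median added: it held in eight of ten or more of these steps. On this step itself 53.5 kcal/mol with the median added gives 53.1 kcal/mol, 0.2 kcal/mol from the 53.3 kcal/mol at ωB97M-V/def2-TZVP: within that allowance; taken as it is, the barrier at M06-2X/def2-TZVP misses that at ωB97M-V/def2-TZVP by 0.2 kcal/mol; this step is itself among the 241 steps counted.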